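In `C[CH:9](C)[C:5](=O)[C@H:8](C)[CH:6]=O>>C[CH:8]=[C:5]=O.C[CH:9](C)[CH:6]=O`, the ketone carbon C5 bears an isopropyl group through that group's central carbon C9, and its other neighbour, C8, bears a methyl group, one hydrogen and the aldehyde carbon C6. In this step, as in every member of its class, a carbon-carbon bond forms, two carbon-carbon bonds break and a carbon-carbon single bond becomes a double bond; the members are steps that start from one molecule, all from two public data sets and recomputed here. Membership goes by the changing bonds and by which of them share an atom, not by what else the molecule bears; the largest member has 10 non-hydrogen atoms.

The reactant is an open chain that holds a ketone and an aldehyde, with the stereocentre C8 linking the two carbonyl carbons C5 and C6. C9 bears two methyl groups and one hydrogen; C6 bears one hydrogen and its oxygen; C5 bears its oxygen. All four reacting atoms are carbons, and at the saddle point C5, C8, C6 and C9 form a ring of four atoms. C9-C5 breaks and C8-C6 breaks, which separates the chain into two molecules. C9-C6 forms as the new bond of the aldehyde `C[CH:9](C)[CH:6]=O`, where C6 now bears the isopropyl group in place of C8. C8-C5 rises to a double bond in methylketene, `C[CH:8]=[C:5]=O`, where C5 now has C8 as its one carbon neighbour and C8 has lost its link to the aldehyde carbon.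

The two barriers are taken from the minimum at the reactant end of the path; one level serves throughout, B3LYP-D3(BJ)/def2-SVP, for geometries and harmonic frequencies too; free energies are for an ideal gas at 1 atm, 298.15 K; in this class one molecule passes through the saddle point. Zero-point energy, thermal enthalpy and entropy all change on the way up; the first two changes, and minus the temperature times the third, make the electronic barrier a free energy of activation. -1.6 kcal/mol: that is the correction of this step, whose barrier is 84.6 kcal/mol in electronic energy and 83.0 kcal/mol in free energy. 406 steps of the class are counted: their median correction is -2.1 kcal/mol, and four of five run from -3.5 kcal/mol to -1.0 kcal/mol; this step's correction lies inside that range. With 2.1 kcal/mol taken off, the electronic barrier met the barrier in free energy within 1.4 kcal/mol in at least four of five counted steps; the same serves for a further step of the class. Tried on this step: 84.6 kcal/mol with 2.1 kcal/mol taken off comes to 82.5 kcal/mol; the calculation gives 83.0 kcal/mol: 0.5 kcal/mol off, inside the margin.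

How often such an estimate holds was counted on some computed cases of the class; for further cases it may hold less often.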